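How high is the barrier when this ruthenium hydride meets this aryl ketone? An answer begins with the drawing of the step, which takes the ketone and the hydride complex to the alcohol and the amido complex.

`Brc1ccccc1OC[C:2](c1ccc(NC2CC2)nc1)=[O:1].[RuH:4]<-1<-2<-3<-4<-5<-6([O]CC[NH:3]1C)<-[c]1([cH]6[c]2([cH]5[c]4(C)[cH]13)C)C>>Brc1ccccc1OC[C@@H:2](c1ccc(NC2CC2)nc1)[OH:1].[Ru:4]<-1<-2<-3<-4<-56(<-[cH]7[c]5([cH]1[c]2(C)[cH]3[c]47C)C)[O]CC[N:3]6C`

Both energies and geometries were obtained with OrbMol v2 (a neural network potential). At the start Ru4 holds mesitylene and an amino alkoxide. On the metal, H4 is bonded to Ru4. The amine nitrogen N3 carries H3 and a methyl group, and an ethylene bridge ties it to the alkoxide oxygen, which is also bonded to Ru4. In the ketone, C2 is bonded to O1 and carries a pyridine ring and a bromophenoxymethyl group, and that pyridine ring bears a cyclopropylamino group. As drawn, the step is a transfer of two hydrogens, one from ruthenium and one from nitrogen, to a carbonyl group. As drawn, C2-H4 and O1-H3 form, and Ru4-H4 and N3-H3 break. The bromophenoxymethyl group, the pyridine ring and the mesitylene ring take no part in these changes.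

The drawing leaves several questions open. Do the partners stay together through the step? How far has each hydrogen travelled at the transition state? Is the step uphill from start to end? Does one saddle point carry the whole transfer, or does the path stop on the way?

The two drawn molecules form one complex at the start and at the end. No bond lengths are given for the start and the end, as too few were checked. Ru4-H4 is 1.76 Å at the saddle point, and at the saddle point C2-H4 reads 1.39 Å. N3-H3 is 1.05 Å at the transition state, while O1-H3 is 1.67 Å in the transition structure. At the transition state the angle Ru4-H4-C2 comes to 154°, and the angle N3-H3-O1 is 165° at the saddle. At the transition state O1-C2 comes to 1.28 Å, and at the transition state Ru4-N3 measures 2.15 Å. At the end, C2 carries the former H4 and the hydroxyl group O1-H3, and the drawing gives this alcohol carbon one configuration. Ru4 keeps its mesitylene ring, and N3 is now an amido nitrogen bearing its methyl group.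

OrbMol v2 aims to copy ωB97M-V/def2-TZVPD, and a small network taught at that level on like steps corrected the electronic energies. Zero-point energy is not part of the electronic energies, and a hydrogen moves in this step. Numbers mean gas-phase electronic energy, counted from the starting minimum. The answer to the opening question is a 10.0 kcal/mol barrier. Just one starting arrangement and conformer of the partners was followed. End minus start comes to -0.7 kcal/mol, and the two count as level. A stop on the way, at an ion pair in which only the hydride has moved, is not ruled out by this method, and it would mean a second saddle point.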